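The step is drawn as `[Pd+:1]<-1([CH2:2][CH2:4]c2nc3c(cc2/C=C/C(c2ccccn2)=O)cc(cc3)C)<-[P:6](C)(CCC[P:3]1(C)C)C>>[PdH+:1]<-1<-2(<-[P:6](C)(CCC[P:3]1(C)C)C)<-[CH:4](c1nc3ccc(cc3cc1/C=C/C(c1ccccn1)=O)C)=[CH2:2]2`. What happens here is the loss of a beta hydrogen from a cationic palladium alkyl to the metal. Read from its far end, the structure opens with a pyridine ring, joined through the carbon beside its nitrogen to a ketone, and the ketone carbon leads through a carbon-carbon double bond to a quinoline ring with a methyl group on its benzo ring; the quinoline carbon beside the ring nitrogen carries C4, which holds H4 and joins C2, and C2 sits on Pd1. The source of both energies and geometries is the neural network potential OrbMol v2. An arrow in the drawing marks a ligand atom that lends electrons to the metal, and arrows from neighbouring carbons stand together for one side-on hold. As drawn, Pd1-H4 forms, and C4-H4 breaks; C4 joins Pd1 as part of the bound alkene. At the start Pd1 bears bis(dimethylphosphino)propane. At the start H4 and C4 are held by Pd1 in an agostic contact, which the drawing does not show. On Pd1, C2 lies opposite P3 at the start and the former H4 opposite P6 at the end; forms with the ligands rearranged were left out. The complex holds a single positive charge, with no counterion.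

The blind forecast saw a note on the starting form, the drawing and the kind of step, and no number. It took the start for a strongly activated cation, with H4 already on Pd1 and C4-H4 stretched, and reasoned that much of the bond reorganisation had been paid for before the saddle, leaving only a short slide of H4 onto the metal while C4 closed on Pd1; a small barrier followed, as usual for a cationic late metal with an open site. The chelating diphosphine, it thought, was a small, electron-rich donor that stabilised the cation and lent the metal enough density for hydride formation. The same chelate placed H4 opposite P6, however, and it judged two strong donors facing each other a poor arrangement, one that raised the end point and made the step mildly uphill. The electron-poor quinoline on C4 seemed to it to weaken the agostic donation, easing the break of C4-H4, and to yield an alkene that accepted back-donation well, both effects trimming the energy a little. It set aside the remote enone and pyridine as spectators and left the ring nitrogen unbound in both structures. It pictured a late saddle lying close to the hydride, with Pd1-H4 almost a full bond and C4-H4 largely broken.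

OrbMol v2 imitates ωB97M-V/def2-TZVPD; a small network trained at this level on similar steps corrected the electronic energies. Zero-point energy is not part of the electronic energies, and a hydrogen moves in this step. The measure is gas-phase electronic energy, from the starting form. The path crosses a saddle point 5.9 kcal/mol above the start. The barrier is that of a single starting conformer. The guess for the barrier, 5.0 kcal/mol, turned out 0.9 kcal/mol too low. The step ends 4.4 kcal/mol above its start, and the guess for end minus start, 3.0 kcal/mol, was 1.4 kcal/mol too low. In one direction, forward or back, the barrier lies near the method's error.

The distances then trace the hydrogen on its way. C4-H4 is 1.18 Å before the step and 1.72 Å at the saddle point, and for C4-H4 at the transition state the guess stood at 1.50 Å, 0.22 Å too short. At the transition state Pd1-H4 is 1.60 Å, after the step 1.57 Å, and on Pd1-H4 in the transition state the forecaster named 1.62 Å, which is 0.02 Å too long. The carbons of the new alkene move as well. Pd1-C4 is 2.35 Å before the step and 2.28 Å at the saddle point. Pd1-C2 is 2.03 Å before the step, 2.15 Å in the transition structure and 2.29 Å after the step. C2-C4 stands at 1.41 Å at the saddle, against 1.50 Å before the step and 1.37 Å after the step. The chelate takes part too. Pd1-P6 is 2.24 Å before the step, 2.32 Å in the transition state and 2.36 Å after the step. At the saddle point Pd1-P3 reads 2.29 Å; it is 2.35 Å before the step and 2.25 Å after the step.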